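Study notes, one step. What the forecaster could see: the two structures, the bonds that change, the level, the medium and what was being asked. What it could not see: any number from the calculation. The step as drawn: `Clc1ccc[c:2]([CH-:4][O:5][CH2:8][CH:6]=[CH2:9])c1>>Clc1ccc[c:2]([C@H:4]([CH2:9][CH:6]=[CH2:8])[O-:5])c1`

The step drawn here, read from left to right, is a [2,3]-Wittig rearrangement.

Reading the left side first. C4 carries the formal negative charge and one hydrogen, and it is bonded to the ring carbon C2 and to O5. The ring has a chloro group meta to C2. O5 links on to C8, and the chain runs from C8 through C6 to C9, with the double bond between C6 and C9. On the right side C4 is joined to C9, O5 is an alkoxide oxygen with the negative charge, and the double bond stands between C6 and C8. So C9-C4 forms, C8-O5 breaks, C9-C6 drops to a single bond and C6-C8 rises to a double bond.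

The forecaster reasoned that trading a carbanion and an ether link for a new carbon-carbon bond and an alkoxide would be strongly downhill. It argued that the negative charge would end on the more electronegative oxygen. The forecaster thought the aryl ring with its chloro group would delocalize the carbanion and raise the barrier somewhat. It judged that the unsubstituted end carbon C9 would be easy to reach. The forecaster concluded that a bare anion with no counterion should face a moderate barrier in the gas phase. It inferred that the transition state should be early and should resemble the reactant. The forecaster expected C8-O5 to be stretched but short of cleavage. It expected C9-C4 to stay noticeably longer than C8-O5.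

Now to the saddle point. What motion carries it? The calculation locates it with a single imaginary frequency of 453i cm-1, and of the stretching of the two forming and breaking bonds in the imaginary mode, C8-O5 makes up 100%.

Take the forming bond. The optimised structure has C9-C4 measuring 2.92 Å at the transition state. The forecast of 2.35 Å for C9-C4 turned out 0.57 Å too short. Then comes C9-C4 measuring 1.58 Å at the product end of the path.

On the breaking bond, the path opens with C8-O5 measuring 1.44 Å at the reactant end of the path. The saddle point has C8-O5 measuring 1.76 Å at the transition state. The forecast of 1.98 Å for C8-O5 turned out 0.22 Å too long.

Next, electrons. By bond order is meant the Wiberg bond order in the IAO basis, by charge the IAO charge, at B3LYP-D3(BJ)/def2-SVP. At the saddle point the two drawn bonds show a bond order of 0.12 for C9-C4 at the transition state and a bond order of 0.59 for C8-O5. The neighbouring bonds show a bond order of 1.23 for C6-C8, a bond order of 1.69 for C9-C6 and a bond order of 1.32 for C4-C2.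

For the charges, the carbanion carbon pairs -0.18 e on C4 at the reactant end of the path with -0.06 e on C4 at the transition state. The carbon leaving oxygen pairs -0.04 e on C8 at the reactant end of the path with -0.16 e on C8 at the transition state. The oxygen itself pairs -0.39 e on O5 at the reactant end of the path with -0.42 e on O5 at the transition state.

How far along is each bond? In the calculation, C9-C4 has covered 11% of the way to its product bond order, and C8-O5 has covered 38% of the way to its product bond order. On average the two forming and breaking bonds stand at 25% of their change in bond order, and at the transition state, C8-O5 is further along than C9-C4. The blind forecast that the transition state would be early holds: the transition state is early.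

That leaves the energy of the step. Unless something else is named, an energy here is an electronic energy at PBE0-D3(BJ)/def2-TZVP on geometries from B3LYP-D3(BJ)/def2-SVP in the gas phase and a barrier is counted from the reactant at its lowest located minimum. The whole step carries a reaction energy that comes to -22.4 kcal/mol in electronic energy between the reactant and the product, each at its lowest located minimum at PBE0-D3(BJ)/def2-TZVP//B3LYP-D3(BJ)/def2-SVP in the gas phase.

How high is the climb? Continuum media come in here as well: at B3LYP-D3(BJ)/def2-SVP, in electronic energy, the SMD (solvation model based on density) continuum model of acetonitrile in place of the gas phase raises the barrier, counted from the reactant at its lowest located minimum, by 2.5 kcal/mol. For the other medium, at B3LYP-D3(BJ)/def2-SVP, in electronic energy, the SMD (solvation model based on density) continuum model of toluene in place of the gas phase moves the barrier, counted from the reactant at its lowest located minimum, by 1.0 kcal/mol: the two values count as about the same. Back in the gas phase, the barrier in electronic energy above the reactant at its lowest located minimum in the gas phase, always with the saddle point and the minima on both sides as optimised at B3LYP-D3(BJ)/def2-SVP, comes to 5.8 kcal/mol at B3LYP-D3(BJ)/def2-SVP, 11.8 kcal/mol at M06-2X/6-31G(d), 11.8 kcal/mol at M06-2X/def2-TZVP, 10.6 kcal/mol at ωB97X-D/6-311+G(d,p) and 7.3 kcal/mol at PBE0-D3(BJ)/def2-TZVP. The blind forecast of 17.0 kcal/mol for the barrier in electronic energy above the reactant at its lowest located minimum at PBE0-D3(BJ)/def2-TZVP//B3LYP-D3(BJ)/def2-SVP in the gas phase turned out 9.7 kcal/mol too high.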